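Can you walk me through what happens when this carbene meets the silane?

How far has the hydrogen on silicon travelled toward the carbene carbon at the transition state? Let us reach that from the drawing: `Cl[C:5][F:1].COC(OC)[SiH:7](C)C>>COC(OC)[Si:7](C)(C)[C@H:5](Cl)[F:1]`. The step drawn here, read from left to right, is an insertion of a singlet carbene into the Si-H bond of a hydrosilane. Partner A is `[F:1][C:5]Cl`, which bears F1 and C5, and partner B is `COC(OC)[SiH:7](C)C`, which bears H7 and Si7.

On partner A, C5 carries F1 and a chlorine atom and nothing else. On partner B, Si7 carries H7, two methyl groups and a carbon bearing two methoxy groups. Two bonds form, C5-Si7 and C5-H7, and one breaks, Si7-H7. So H7 moves from Si7 to C5, and Si7 ends up bound to that same carbon. Several things are open. Do these changes run in one stage or in more? Where between the two ends of the path does the saddle point lie? Which partner gives electrons? What does bending each partner cost?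

Take the geometry next. The optimised transition state has lengths of 2.32 Å for C5-Si7 and 1.65 Å for C5-H7 and 1.56 Å for Si7-H7 at the transition state. The two ends of the path frame these values: Si7-H7 at 1.50 Å at the reactant end of the path, then C5-Si7 at 1.93 Å at the product end of the path and C5-H7 at 1.10 Å.

To judge progress we need bond orders, and the bond orders are of Wiberg's kind, in the IAO basis and the charges are IAO charges, at B3LYP-D3(BJ)/def2-SVP. For the new bonds, C5-Si7 has covered 38% of the way to its product bond order at the transition state, and C5-H7 has covered 38% of the way to its product bond order. For the breaking bond, Si7-H7 has covered 37% of the way to its product bond order. Back to the hydrogen we began with: at the transition state, C5-H7 and Si7-H7 are about equally far along. As for the shape of the path, along the path the bonds change in one stage, and the saddle point is early.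

Now the electrons. Which way do they flow? Partner B has given up 0.25 e of charge at the transition state, and partner A has taken up 0.25 e of charge at the transition state. The frontier orbitals of the two partners offer a second view: the gap from the HOMO of partner B to the LUMO of partner A at B3LYP-D3(BJ)/def2-SVP, 3.8 eV, is smaller than the gap from the HOMO of partner A to the LUMO of partner B at B3LYP-D3(BJ)/def2-SVP, 8.9 eV.

Only now comes the height of the climb. Unless something else is named, barriers are counted from the complex of the two partners and given in electronic energy with zero-point energy, in the gas phase, at ωB97X-D/def2-TZVP//B3LYP-D3(BJ)/def2-SVP. The calculation gives an 8.6 kcal/mol barrier at ωB97X-D/def2-TZVP//B3LYP-D3(BJ)/def2-SVP in the gas phase, in electronic energy with zero-point energy, above the complex of the two partners. What does bending each partner cost? The electronic distortion energy of partner A at B3LYP-D3(BJ)/def2-SVP in the gas phase, 0.8 kcal/mol, is smaller than that of partner B, 4.9 kcal/mol. And where does the step end? The computed path closes with a reaction energy of -64.9 kcal/mol at ωB97X-D/def2-TZVP//B3LYP-D3(BJ)/def2-SVP in the gas phase, in electronic energy with zero-point energy, between the minima at the two ends of the path.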